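Start with what sits on and next to the reacting atoms in the step in front of you: `CO[C:4]([CH:5]=[CH2:2])=[CH2:1].O=C[C:3]#[C:7]c1ccccc1>>CO[C:4]1=[CH:5][CH2:2][C:3](C=O)=[C:7](c2ccccc2)[CH2:1]1`. Which groups do you see? On the alkyne, C3 carries a formyl group and C7 carries a phenyl ring, and neither carbon has a hydrogen. On the diene, C1 and C2 are the two methylene ends; C4, next to C1, carries a methoxy group, and C5, next to C2, carries a hydrogen. The step drawn here, read from left to right, is a Diels-Alder reaction with an alkyne as the dienophile. Turning an acyl group about its bond to the alkyne carbon can give more than one saddle point, and only one of them is given here, so its barrier is not shown to be the lowest; a check of eight reactions of amide, aldehyde, trifluoromethyl ketone and diester alkynes (b3lyp-d3bj with def2-svp, up to five starts each) found two to four, the two lowest about the same in height on six, close on two.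

What are the two molecules? The diene `[CH2:2]=[CH:5][C:4](=[CH2:1])OC` is a chain of four carbons, with double bonds C4-C1 and C2-C5 linked by the single bond C5-C4. The alkyne `O=C[C:3]#[C:7]c1ccccc1` is an aldehyde whose carbonyl carbon is attached to C3 of the triple bond C3-C7. Which carbon meets which? C2 bonds to C3, the carbon with the formyl group, and C1 bonds to C7, the carbon with the phenyl ring: C2-C3 and C1-C7 are the two new bonds. And the bonds already there? C4-C1 drops to a single bond, C2-C5 drops to a single bond, C5-C4 rises to a double bond, and C3-C7 is a double bond in the product. What is new in the product? It holds a new six-membered ring, all of carbon. C3 now bears a ring bond to the methylene carbon C2, and C7 a ring bond to the methylene carbon C1.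

Barriers from the separated molecules, in electronic energy, in the gas phase, on geometries optimised at B3LYP-D3(BJ)/def2-SVP. This step's barrier is 21.4 kcal/mol at M06-2X/def2-TZVP and 20.8 kcal/mol at ωB97M-V/def2-TZVP: it moves by -0.6 kcal/mol. The median move among 377 steps of its class computed alike is +0.2 kcal/mol; eight of ten moves range from -0.3 kcal/mol to +0.7 kcal/mol: this step lies under the lower end of that span. The class's median move, +0.2 kcal/mol, is slight, and the allowance is what counts; for a next step of this class computed alike, add the class's median to its barrier at M06-2X/def2-TZVP and allow 0.5 kcal/mol either way for the barrier at ωB97M-V/def2-TZVP: among the steps counted the allowance covered eight of ten or more. With nothing added this step's barriers at M06-2X/def2-TZVP and at ωB97M-V/def2-TZVP lie 0.6 kcal/mol apart; once the median is added the distance is 0.8 kcal/mol (the sum: 21.6 kcal/mol): outside the allowance; for this one step adding the median widens the miss. This step is itself among the 377 steps counted.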